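I start at the reactant end of the path, with the two molecules just as they are drawn. The step in full is `C=C/[CH:3]=[N+:6](/C)[O-:1].CC[C:7]#[CH:9]>>C=C[C@@H:3]1[N:6](C)[O:1][CH:9]=[C:7]1CC`. The step drawn here, read from left to right, is a 1,3-dipolar cycloaddition of a nitrone to an alkyne.

I go through the left molecule. C3 is a carbon with one hydrogen, and it carries a vinyl group. C3 is double-bonded to N6. N6 carries a methyl group and a formal plus charge. O1 is bonded to N6 and bears a formal minus charge. Now the right molecule. C7 and C9 share a triple bond. C9 is the terminal carbon and holds a hydrogen. C7 carries an ethyl group.

Next I compare the product atom by atom. C3 is now bonded to C7, and O1 is bonded to C9. Two bonds form: C3-C7 and O1-C9. The new ring has five atoms: O1, N6, C3, C7 and C9. C3-N6 drops to a single bond. C7-C9 is a double bond in the product. The formal charges on N6 and O1 are gone. N6 keeps its methyl group, C3 its vinyl group, C7 its ethyl group.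

The drawing ends there. The energies come from the calculation. The setting, unless another is named: electronic energy, B3LYP-D3(BJ)/def2-SVP, the gas phase, with a barrier measured from the complex of the two partners. By bond order is meant the Wiberg bond order in the IAO basis, by charge the IAO charge.

I take the gap between C3 and C7 and the gap between O1 and C9. The point at 2% of the stretch of the path in which the bonds change has an electronic energy at B3LYP-D3(BJ)/def2-SVP in the gas phase of 7.8 kcal/mol above the complex of the two partners, with 2.69 Å for C3-C7 (bond order 0.05), 2.41 Å for O1-C9 (0.08).

Where does the transition state lie? The transition state lies at 43% of the stretch of the path in which the bonds change. I go back to C3-C7 and O1-C9. The point at 43% of the stretch of the path in which the bonds change has an electronic energy at B3LYP-D3(BJ)/def2-SVP in the gas phase of 17.9 kcal/mol above the complex of the two partners, with 2.24 Å for C3-C7 (bond order 0.32), 2.00 Å for O1-C9 (0.38).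

The step carries a barrier that comes to 17.9 kcal/mol in electronic energy above the complex of the two partners at B3LYP-D3(BJ)/def2-SVP in the gas phase. Beside it I put a barrier that comes to 20.4 kcal/mol in electronic energy above the complex of the two partners at ωB97M-V/def2-TZVP//B3LYP-D3(BJ)/def2-SVP in the gas phase.

How far have the bond changes come at this transition state? Judged by how far the bond changes have come at the transition state, 34% on average (under 40% early, over 60% late), the transition state is early; the per cent of the stretch says where it lies on the way, which is another measure.

I note the shape of the whole change. Along the path the bonds change in one stage.

Do C3-C7 and O1-C9 change together, or one after the other? Along the path O1-C9 and C3-C7 change together.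

Where does C3-C7 reach the middle of its change? C3-C7 reaches half of its change at 55% of the stretch of the path in which the bonds change. And O1-C9? O1-C9 reaches half of its change at 54% of that stretch.

From the point at 43% of the stretch of the path in which the bonds change, the energy has 53.6 kcal/mol yet to fall to the minimum at the product end of the path. The step comes out with a -35.7 kcal/mol reaction energy in electronic energy between the minima at the two ends of the path at B3LYP-D3(BJ)/def2-SVP in the gas phase.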